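Two bonds to hydrogen have to change in `C[C:10]([CH-:6][N+:7](CC#N)=[CH2:1])=[C:4](C)[CH3:2]>>C/[C:10](=[CH:6]/[N:7](CC#N)[CH3:1])[C:4](C)=[CH2:2]`: H2-C1 forms and H2-C2 breaks. In the reactant, C2 is a methyl carbon on C4, and C1 is a methylene end joined to N7 by a double bond. The chain between these two carbons runs through C4, C10, C6 and N7, and H2 has to pass from one end of that chain to the other. N7 carries the formal positive charge and C6 the formal negative charge; the product is uncharged. The drawing also rearranges the chain: C2-C4 rises to a double bond, C10-C6 rises to a double bond, C4-C10 drops to a single bond and N7-C1 drops to a single bond. C1 ends as a methyl carbon on N7, and C2 ends as a methylene end on C4. The cyanomethyl group on N7 and the methyl groups on C10 and C4 keep their bonds as drawn. The step drawn here, read from left to right, is a [1,6] shift of hydrogen from a methyl group, cis to the dipole on the far carbon of the vinyl group, to the methylene end of a vinyl azomethine ylide, giving an N-methyl-1-aminodiene.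

The saddle point and the minima on both sides were optimised at B3LYP-D3(BJ)/def2-SVP in the gas phase. How high is the barrier, what separates reactant from product in energy, and how far does each number differ from level to level? In what follows, energies are given in electronic energy at B3LYP-D3(BJ)/def2-SVP in the gas phase and a barrier is counted from the reactant at its lowest located minimum, unless something else is named. On the optimised structures, the calculation finds a barrier of 2.6 kcal/mol at B3LYP-D3(BJ)/def2-SVP in the gas phase, in electronic energy, above the reactant at its lowest located minimum. The two end structures are separated by a reaction energy of -26.3 kcal/mol at B3LYP-D3(BJ)/def2-SVP in the gas phase, in electronic energy, between the reactant and the product, each at its lowest located minimum.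

A single point on those geometries yields, for the saddle point, a barrier of 3.3 kcal/mol at PBE0-D3(BJ)/def2-TZVP//B3LYP-D3(BJ)/def2-SVP in the gas phase, in electronic energy, above the reactant at its lowest located minimum. For the end structures it yields a reaction energy of -25.6 kcal/mol at PBE0-D3(BJ)/def2-TZVP//B3LYP-D3(BJ)/def2-SVP in the gas phase, in electronic energy, between the reactant and the product, each at its lowest located minimum. From B3LYP-D3(BJ)/def2-SVP to PBE0-D3(BJ)/def2-TZVP//B3LYP-D3(BJ)/def2-SVP the barrier, counted from the reactant at its lowest located minimum, moves by 0.7 kcal/mol: the two values count as about the same; both barriers are in electronic energy in the gas phase.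

Another single point on those geometries yields, for the saddle point, a barrier of 5.2 kcal/mol at ωB97X-D/def2-TZVP//B3LYP-D3(BJ)/def2-SVP in the gas phase, in electronic energy, above the reactant at its lowest located minimum. The end structures come out with a reaction energy of -29.6 kcal/mol at ωB97X-D/def2-TZVP//B3LYP-D3(BJ)/def2-SVP in the gas phase, in electronic energy, between the reactant and the product, each at its lowest located minimum. From B3LYP-D3(BJ)/def2-SVP to ωB97X-D/def2-TZVP//B3LYP-D3(BJ)/def2-SVP the barrier, counted from the reactant at its lowest located minimum, rises by 2.6 kcal/mol; both barriers are in electronic energy in the gas phase.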